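The question is how high the barrier is and what the transition state looks like in the step `C[C:9](=[O:7])/[CH:8]=[C:6](/Br)[CH3:5]>>C/[C:9]([OH:7])=[CH:8]/[C:6](Br)=[CH2:5]`.

The forecaster reasoned that the methyl group on C6 would lie on the same side of the double bond as the acyl group on C8, which would bring C5 and O7 within reach. The step drawn here, read from left to right, is a [1,5] sigmatropic shift of hydrogen from a methyl group, cis to the carbonyl group, to the oxygen of an enone or enal, giving a dienol.

The drawing fixes the atoms. C9 carries a methyl group and the carbonyl oxygen O7, C8 carries one hydrogen and joins C9 to C6, and C6 carries bromine and the methyl carbon C5, which holds H5. H5-O7 forms and H5-C5 breaks. C5-C6 rises to a double bond and C8-C9 rises to a double bond, while C6-C8 drops to a single bond and C9-O7 drops to a single bond. In the dienol, O7 and H5 make up a hydroxyl on C9, and C5 is a methylene end on C6, which keeps its bromine.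

The forecaster reasoned that a carbon-hydrogen bond would have to be largely broken while the hydrogen passed between carbon and oxygen, and it thought this would make the step costly. The forecaster argued that oxygen would accept the hydrogen better than carbon, and it expected the new hydroxyl to gain from conjugation with the diene. The bromine on C6 should add a mild inductive effect at most. From these points the forecaster inferred a definite figure for the barrier.

The forecaster thought the dienol less stable than the enone, since a carbon-oxygen double bond would be traded for a weaker carbon-carbon double bond plus a hydroxyl. The step should then be endothermic, and the transition state should resemble the product. The breaking carbon-hydrogen bond was expected to be stretched well beyond a normal length, while the forming oxygen-hydrogen bond should be close to its final value. The forecaster concluded that the transition state would be late, and it guessed a distance for each of these two bonds.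

The height of the climb is the next thing to settle. What follows is electronic energy with zero-point energy at ωB97M-V/def2-TZVP on geometries from B3LYP-D3(BJ)/def2-SVP in the gas phase, with each barrier counted from the minimum at the reactant end of the path, wherever nothing else is named. The calculation gives a 27.0 kcal/mol barrier in electronic energy with zero-point energy above the minimum at the reactant end of the path at ωB97M-V/def2-TZVP//B3LYP-D3(BJ)/def2-SVP in the gas phase. The blind forecast of 36.0 kcal/mol for the barrier in electronic energy with zero-point energy above the minimum at the reactant end of the path at ωB97M-V/def2-TZVP//B3LYP-D3(BJ)/def2-SVP in the gas phase proved 9.0 kcal/mol too high. For the step as a whole there is a reaction energy that comes to 10.7 kcal/mol in electronic energy with zero-point energy between the minima at the two ends of the path at ωB97M-V/def2-TZVP//B3LYP-D3(BJ)/def2-SVP in the gas phase.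

Now the two bonds to the moving hydrogen, taken one at a time. The optimised reactant has H5-C5 measuring 1.10 Å at the reactant end of the path. Next comes H5-C5 measuring 1.40 Å at the transition state. The forecast of 1.45 Å for H5-C5 proved 0.05 Å too long, which counts as a hit. For the forming bond the computed saddle point has H5-O7 measuring 1.24 Å. The forecast of 1.20 Å for H5-O7 proved 0.04 Å too short, which counts as a hit. The dienol closes the path with H5-O7 measuring 0.97 Å at the product end of the path.

Distances leave open how far each bond has changed, and for that the electrons have to be counted. Charges are IAO charges and bond orders are Wiberg bond orders in the IAO basis, at B3LYP-D3(BJ)/def2-SVP. The two bonds to the moving hydrogen carry a bond order of 0.42 for H5-C5 at the transition state and a bond order of 0.43 for H5-O7. Of the bonds drawn single in the enone and double in the dienol, the same structure has a bond order of 1.38 for C5-C6 and a bond order of 1.33 for C8-C9. The bonds drawn double in the enone stand at a bond order of 1.41 for C6-C8 and a bond order of 1.43 for C9-O7.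

The charges come in pairs, each atom at both points of the path. The moving hydrogen starts with a charge of 0.18 e on H5 at the reactant end of the path, and the saddle point has a charge of 0.27 e on H5 at the transition state. For the methyl carbon the calculation pairs a charge of -0.40 e on C5 at the reactant end of the path with a charge of -0.46 e on C5 at the transition state. The carbonyl oxygen has a charge of -0.41 e on O7 at the reactant end of the path beside a charge of -0.42 e on O7 at the transition state.

What remains is how the changes of the two bonds to hydrogen stand against each other. H5-C5 stands at 56% of its change in bond order, and H5-O7 stands at 51% of its change in bond order. On average the two forming and breaking bonds stand at 54% of their change in bond order. H5-C5 and H5-O7 are about equally far along at the transition state, with a synchronicity of 0.96 at the transition state. Along the path the bonds change in one stage. On the position of the saddle point along the path: the blind forecast that the transition state would be late does not hold: the saddle point is central.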